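On the diene `CO[C:2]([CH:4]=[CH2:5])=[CH2:8]`, a methoxy group sits on C2, one of the two inner carbons of the four-carbon chain C8, C2, C4, C5. C2 is joined to the methylene end C8 by a double bond and to C4 by a single bond; C4 bears one hydrogen and is double-bonded to the other methylene end, C5. Neither C8 nor C5 carries a substituent. The alkene `COC(=O)[C:1](Cl)=[CH2:9]` has both of its groups on one carbon: C1 bears a chlorine atom and a methyl ester group, attached through the carbonyl carbon, and is double-bonded to the methylene carbon C9. The methoxy group therefore stands next to the reacting atom C8, whereas the chlorine and the ester stand directly on the reacting atom C1.

Two new carbon-carbon bonds form and no bond breaks. C5-C9 forms between a methylene end of the diene and the methylene carbon of the alkene, and C8-C1 forms between the other methylene end and the substituted alkene carbon. In the same step, C2-C8, C5-C4 and C9-C1 each drop to a single bond, and C4-C2 rises to a double bond. At the transition state the reacting atoms form a ring of six atoms; this transition state is exo, with the ester carbonyl group s-cis to the C9-C1 double bond.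

The product `COC(=O)[C@@:1]1(Cl)[CH2:8][C:2](OC)=[CH:4][CH2:5][CH2:9]1` is a six-membered carbocycle with the ring sequence C1, C8, C2, C4, C5, C9. The methoxy group stays on C2, now an alkene carbon of the ring. C1 is a quaternary ring carbon holding both the chlorine and the ester, and it is drawn as a defined stereocentre. The ring methylene C8 separates C1 from C2, while C5 and C9 are adjacent ring methylenes.

This reaction's class has a card, which rests on 39 reactions of our own computing; each is, as drawn, a Diels-Alder reaction, and has a path that joins its two ends; all of them are computed here along the path that puts the dienophile's carbonyl, cyano or nitro group exo (away from the diene's inner carbons) and places the carbon that bears it 1,3 to the diene's substituted carbon on the new ring, and pair a 2-substituted open-chain diene with a 1,1-disubstituted alkene. Energies are electronic energies at ωB97M-V/def2-TZVP//B3LYP-D3(BJ)/def2-SVP in the gas phase; a barrier counts from the separated molecules. From 15.8 kcal/mol to 18.5 kcal/mol run the middle eight tenths of the card's barriers; the median of all is 17.6 kcal/mol. As an estimate for a member left out, the median of the others has a mean absolute error of 1.0 kcal/mol; for 90% of the members it lies within two kcal/mol. The card's estimate for this reaction, made without it, comes to 17.6 kcal/mol. Calculated, the barrier is 19.0 kcal/mol. That lies over the upper end of the span of the card's middle eight tenths. At 1.4 kcal/mol too low, the estimate's miss is about as large as the card's mean error of 1.0 kcal/mol. At the saddle point, for C5-C9 eight of ten of the card's reactions have 1.99 Å to 2.11 Å, the card estimates 2.05 Å, and the calculation gives 2.04 Å; for C8-C1 eight of ten of the card's reactions have 2.45 Å to 2.64 Å, the card estimates 2.55 Å, and the calculation gives 2.46 Å. By how far its bonds have changed, this is an early transition state.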